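`C[C:1](=[O:2])[C:9](C1OCCO1)=[C:8]=[O:7].[CH:10]#[CH:6]>>C[c:1]1[o:2][cH:10][cH:6][c:8](=[O:7])[c:9]1C1OCCO1`

`CCC[C:9](=[C:8]=[O:7])[C:1](C)=[O:2].[CH:10]#[CH:6]>>CCC[c:9]1[c:8](=[O:7])[cH:6][cH:10][o:2][c:1]1C`

Read from left to right, both reactions drawn here are of one class: each is a [4+2] cycloaddition of an alpha-oxoketene with an alkyne to a 4H-pyran-4-one.

The single change between the two structures is the group on C9. The 1,3-dioxolan-2-yl member carries a 1,3-dioxolan-2-yl group there, joined through the carbon between its two oxygens; the propyl member carries an unbranched propyl chain. The 1,3-dioxolan-2-yl group is a five-membered ring with two oxygen atoms. Everything else in the drawings is shared. In each alpha-oxoketene, C9 is double-bonded to C8, and C8 is double-bonded to O7. C9 also bears an acetyl group, with C1 as its carbonyl carbon and O2 as its oxygen. The alkyne partner is acetylene, with C10 and C6 joined by a triple bond. In both reactions two bonds form, O2-C10 and C8-C6, and no bond breaks outright. C1-C9 rises to a double bond, O2-C1 drops to a single bond, C9-C8 drops to a single bond, and C10-C6 goes from triple to double. C9 forms no new bond; the changed group stands on it, directly next to C8, where a new bond forms. The product of each reaction is a six-membered ring with one oxygen atom. Its ring atoms run O2, C10, C6, C8, C9, C1: C8 keeps O7 as the ring carbonyl, C1 keeps its methyl, and C9 keeps the changed group.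

Both kinds of energy rest on the geometries computed at B3LYP-D3(BJ)/def2-SVP, and the harmonic frequencies are computed there too; gaps of 1.0 kcal/mol or less are left uncalled; the numbers compared are barriers at B3LYP-D3(BJ)/def2-SVP in the gas phase; both members' barriers are counted from the separated molecules; the zero-point-corrected energy is the electronic energy plus the zero-point energy of the harmonic vibrations.

In electronic energy the calculation gives 16.1 kcal/mol for the 1,3-dioxolan-2-yl member and 18.2 kcal/mol for the propyl member: the two lie 2.1 kcal/mol apart, and the 1,3-dioxolan-2-yl member has the lower barrier.

The barriers in the zero-point-corrected energy are 17.3 kcal/mol for the 1,3-dioxolan-2-yl member and 19.5 kcal/mol for the propyl member; the 1,3-dioxolan-2-yl member's is the lower by 2.2 kcal/mol.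

Going from electronic energy to the zero-point-corrected energy, the barrier of the 1,3-dioxolan-2-yl member moves by +1.2 kcal/mol, that of the propyl member by +1.3 kcal/mol; the gap between the two, counted as the propyl member's barrier less the 1,3-dioxolan-2-yl member's, changes from +2.1 kcal/mol to +2.2 kcal/mol, by 0.1 kcal/mol.

Over 299 counted pairs, made of 216 reactions of this class, by size, the median move is 1.0 kcal/mol for a barrier and 0.1 kcal/mol for a gap, and eight gaps of ten move by 0.2 kcal/mol or less; 196 of the pairs have a gap that is called in electronic energy: in the zero-point-corrected energy the order is kept in 194 of these, turned round in none and too close to call in 2; the count takes in this pair too.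

If a further pair of this class is in question, the estimate of the gap in the zero-point-corrected energy is the gap in electronic energy, to within 0.2 kcal/mol in eight cases of ten; a single barrier is another matter: its median move, 1.0 kcal/mol, is at least twice the gap's, 0.1 kcal/mol; the 0.2 kcal/mol comes from the spread of the gaps' moves and says nothing of the error of the harmonic treatment.

Here the gap moves by 0.1 kcal/mol, which is within the allowance of 0.2 kcal/mol; and the order stands: the lower barrier is the 1,3-dioxolan-2-yl member's in electronic energy and in the zero-point-corrected energy.

How often such an estimate holds was counted on some computed cases of the class; for further cases it may hold less often.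

The electronic barriers are better taken from ωB97M-V/def2-TZVP, which on the same geometries gives 23.7 kcal/mol for the 1,3-dioxolan-2-yl member and 25.0 kcal/mol for the propyl member.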